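`CC(C)C[C@:9]1(C(F)(F)F)[CH2:1][C:6](=O)[O:3]1`

C1-C6 and C9-O3 are the two bonds to watch as you read this reaction: `CC(C)C[C@:9]1(C(F)(F)F)[CH2:1][C:6](=O)[O:3]1>>CC(C)C[C:9](C(F)(F)F)=[CH2:1].O=[C:6]=[O:3]`. As drawn, from left to right, this step is a loss of carbon dioxide from a beta-lactone ([2+2] cycloreversion to an alkene). What do you have on the left? One molecule, built around a four-membered ring with the atoms in the order C9, C1, C6, O3, closed by the bond from O3 back to C9. The ring holds three carbons and one oxygen. C6 is the carbonyl carbon of the lactone: it carries a doubly bonded oxygen outside the ring, and its single bond to the ring oxygen O3 is the ester link. C1 is a plain methylene group between C6 and C9. C9 is a stereocentre with four different neighbours: O3, C1, a trifluoromethyl group and an isobutyl group. It bears no hydrogen.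

Which bonds go? C1-C6 breaks, which takes the methylene carbon away from the carbonyl carbon. C9-O3 breaks, which takes the ring oxygen away from the stereocentre. These two bonds lie on opposite sides of the ring, and no pair of atoms that starts apart ends up bonded. The two ring bonds that remain are C1-C9 and O3-C6.

What do you get on the right? Two molecules. C1-C9 rises to a double bond, which gives an alkene with a methylene end at C1, while C9 keeps the trifluoromethyl and isobutyl groups and now has three neighbours. O3-C6 rises to a double bond, and C6 now bears two doubly bonded oxygens, as carbon dioxide.

Gas phase, electronic energies, barriers from the reactant at its lowest located minimum; the geometries come from B3LYP-D3(BJ)/def2-SVP. From B3LYP-D3(BJ)/def2-SVP to B3LYP-D3(BJ)/def2-TZVP this step's barrier goes from 39.0 kcal/mol to 36.1 kcal/mol: by -2.9 kcal/mol. The 166 steps of its class computed alike show -3.1 kcal/mol in the median for that change, eight of ten between -3.9 kcal/mol and -2.3 kcal/mol: this step lies inside that span. In eight of ten or more of these steps the class's median, added to the barrier at B3LYP-D3(BJ)/def2-SVP, gave the barrier at B3LYP-D3(BJ)/def2-TZVP to within 0.8 kcal/mol: on a next step of the class computed alike allow for that much. This step's own sum, 35.9 kcal/mol, misses its barrier at B3LYP-D3(BJ)/def2-TZVP by 0.2 kcal/mol: within the allowance. On the same geometries the more reliable ωB97M-V/def2-TZVP gives this step a barrier of 44.4 kcal/mol.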